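`C[C@@H:1]1[N:5]([CH3:8])[C@@H:7]1C`

The ring of atoms in which the bonds change holds four atoms at the saddle point, C1, N5, C7 and C8, and it belongs to the reaction `C[C@@H:1]1[N:5]([CH3:8])[C@@H:7]1C>>C/[CH:1]=[N:5]/[CH:7](C)[CH3:8]`. In this step a carbon-carbon bond forms, a carbon-carbon bond breaks, a carbon-nitrogen bond breaks and a carbon-nitrogen single bond becomes a double bond; the steps of its class, steps that start from one molecule, taken from two public data sets and computed anew, all share this pattern of bonds between the same elements. Of a structure only the changing bonds, and which of them have an atom in common, decide on membership; 10 non-hydrogen atoms is the largest member's size. The reactant, `C[C@@H:7]1[C@H:1](C)[N:5]1[CH3:8]`, is an aziridine: a three-membered ring of C1, N5 and C7, neutral as drawn, with a defined configuration at both ring carbons. C1 and C7 each bear one hydrogen and one methyl group. N5 carries no hydrogen; its third bond goes to the methyl carbon C8, which stands outside the three-membered ring. C8 exchanges its partner, from N5 to C7: N5-C8 breaks and C7-C8 forms. In the same step C1-C7 breaks, the three-membered ring opens, and C1-N5 rises to a double bond. The product, `C/[CH:1]=[N:5]/[CH:7](C)[CH3:8]`, is an open-chain imine. New in it is the double bond between C1 and N5, drawn with the methyl group of C1 and the carbon C7 trans across it. C1 is now a doubly bonded carbon with its hydrogen and its methyl group, N5 bears only C1 and C7, and C7 bears C8, a second methyl group and one hydrogen, an isopropyl group on nitrogen. B3LYP-D3(BJ)/def2-SVP for energies, geometries and harmonic frequencies alike, an ideal gas at 298.15 K and 1 atm; in this class one molecule passes through the saddle point, and barriers count from the minimum at the reactant end of the path. A free energy of activation holds more than the electronic barrier: the changes in zero-point energy and thermal enthalpy, and the entropy change times minus the temperature. In free energy the barrier of this step reads 93.4 kcal/mol, in electronic energy 95.6 kcal/mol: they differ by the correction, -2.2 kcal/mol. 151 steps of the class are counted: their median correction is -3.0 kcal/mol, and four of five run from -4.1 kcal/mol to -1.5 kcal/mol; this step's correction lies inside that range. On a further step of the class take 3.0 kcal/mol off the electronic barrier and keep a margin of 1.5 kcal/mol: that held in at least four of five counted steps. On this step the rule predicts 92.6 kcal/mol, the calculation finds 93.4 kcal/mol, 0.8 kcal/mol away, inside the margin.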